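On the alkene `[CH2:4]=[C:6](OC(C)=O)C(=O)OC`, C6 carries two groups, a methyl ester and an acetoxy group, and C4 is a methylene end. On `C[C:7]#[N+:5][O-:3]`, C7 carries a methyl group and is triple-bonded to N5, which has the formal positive charge and holds O3, the formally negative oxygen. The whole step as drawn is `C[C:7]#[N+:5][O-:3].COC(=O)[C:6](OC(C)=O)=[CH2:4]>>COC(=O)[C@:6]1(OC(C)=O)[O:3][N:5]=[C:7](C)[CH2:4]1`.

The step drawn here, read from left to right, is a 1,3-dipolar cycloaddition of a nitrile oxide to an alkene.

Two new bonds form: C7-C4 ties the carbon of the nitrile oxide to the methylene end of the alkene, and O3-C6 ties the oxygen to the carbon that holds the ester and acetoxy groups. C4-C6 drops to a single bond, and C7-N5 drops to a double bond. The product is `COC(=O)[C@@:6]1(OC(C)=O)[CH2:4][C:7](C)=[N:5][O:3]1`, a five-membered ring made of C6, O3, N5, C7 and C4. C7 keeps its methyl group in that ring. C6 is a stereocentre in the product, with four different neighbours: O3, C4, the ester carbon and the acetoxy oxygen.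

Every barrier here is an electronic energy at B3LYP-D3(BJ)/def2-SVP; every structure stays as optimised in the gas phase; a solvent model changes the energy alone; each barrier stands above the separated molecules. This step's barrier stands at 5.4 kcal/mol in the gas phase and at 7.6 kcal/mol in a conductor-like polarizable continuum model of acetonitrile; the shift with the change of medium is +2.2 kcal/mol. Looking at all 1,540 counted steps of this class, this change of medium moves the barrier by +1.6 kcal/mol in the median; +0.8 kcal/mol to +3.0 kcal/mol covers eight of ten steps; this step is one of the counted; it lies within that span. With a further step of the class in view, the estimate of the barrier in the conductor-like model of acetonitrile is the value in the gas phase plus 1.6 kcal/mol, the margin being 1.4 kcal/mol, the span's greatest distance from the median; the margin speaks of the shift alone and leaves open whether the continuum model is right; more than half of the median shift is margin here (1.4 kcal/mol of 1.6 kcal/mol): the direction carries to a further step, the size much less so. On the present step 5.4 kcal/mol plus 1.6 kcal/mol comes out at 7.0 kcal/mol, and the calculation in the conductor-like model of acetonitrile has 7.6 kcal/mol; the two lie 0.6 kcal/mol apart, inside the margin; had nothing been added, 2.2 kcal/mol would lie between the two.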